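The step as drawn is `c1c(ccc(c1)Br)/N=C/C1=C2N(C(C(=CN2)[C:4]([O-:5])=O)=O)[C@@H](CC1)C.[CH2:2]([Br:7])C=C>>c1c(/N=C/C2CC[C@H](N3C(C([C:4]([O:5][CH2:2]C=C)=O)=CNC3=2)=O)C)ccc(Br)c1.[Br-:7]`. In the substrate, O5 is a carboxylate oxygen on C4, and C4 sits on a ring carbon next to the ring carbonyl group. In the allyl bromide, C2 is a methylene carbon that bears Br7 and stands next to the vinyl group. As drawn, the step is a displacement of halide from an alkyl halide by a carboxylate. The bond O5-C2 forms and the bond C2-Br7 breaks. The formal negative charge stands on O5 in the substrate and on Br7 in the products.

The forecaster pictured O5 attacking C2 from behind with bromide leaving on the opposite side. From the structures one would expect the vinyl group to help, because its pi system should overlap the p-type orbital developing at C2. Bromide should also help as a good leaving group. Against this, the forecaster reasoned that the carboxylate would be a weak nucleophile. It reasoned that the charge would be shared over two oxygens and drained further by the conjugated ring. The anion should also lose some favourable contacts on lining up collinearly. The forecaster expected a somewhat early geometry for this anionic displacement. The carbon-bromine bond should be stretched at the saddle point, and the carbon-oxygen bond should be long compared with its length in the product.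

The calculation returns C2-Br7 at 1.98 Å at the path's reactant end. The saddle point shows 2.06 Å for O5-C2 and 2.47 Å for C2-Br7 in the transition state, with O5-C2-Br7 at 167° at the saddle point. The new bond comes to O5-C2 measuring 1.45 Å in the path's last minimum. Concerning the forming bond, the blind forecast of 2.03 Å for O5-C2 in the transition state turned out 0.03 Å too short. The forecast of 2.35 Å for C2-Br7 ended up 0.12 Å too short.

GFN2-xTB yielded charges and Wiberg bond orders. The optimised saddle point carries an O5-C2 bond order of 0.28 in the transition state, a C2-Br7 bond order of 0.49 and a C4-O5 bond order of 1.38. Which partner gives electrons? The substrate has given up charge at the saddle point, and the allyl bromide has taken up charge at the transition state.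

How high is the barrier? Both energies and geometries are those of a neural network potential, OrbMol v2. Barriers start from the complex of the two partners, in gas-phase free energy (Grimme's treatment of low modes, 1 atm and 298 K), unless said otherwise. The step carries a 15.1 kcal/mol barrier. The blind forecast of 14.0 kcal/mol for the barrier proved 1.1 kcal/mol too low. The barrier comes from a single starting conformer. The potential mimics ωB97M-V/def2-TZVPD.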